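`C/[N:8]=[C:1](N)\[CH:2]=[C:9](/C)O`

The question is where the barrier of the step below stands among the steps of its class in two kinds of calculation, and what allowance that gives for a next step of the class. On the open chain, N8 carries a methyl group, C1 an amino group, C2 a hydrogen, and C9 a methyl group and a hydroxyl group; the step is drawn as `C/[N:8]=[C:1](N)\[CH:2]=[C:9](/C)O>>C[N:8]1[C:1]2(N)[CH:2]1[C:9]2(C)O`. This step is classed by the bonds that change in it: a carbon-carbon bond forms, a carbon-nitrogen bond forms, a carbon-carbon double bond becomes a single bond and a carbon-nitrogen double bond becomes a single bond; the other members are steps that start from one molecule, taken from a public data set and computed anew, that share this pattern. In the steps of one class the same bonds change and the same ones share an atom; the members have at most 9 non-hydrogen atoms. The reactant is a single molecule whose reacting atoms run N8, C1, C2, C9 along the chain, with a carbon-nitrogen double bond between the first two and a carbon-carbon double bond between the last two. Each new bond joins two atoms that share a neighbour in this chain. C1-C9 forms across C2, and C2-N8 forms across C1. C9-C2 drops to a single bond, and C1-N8 drops to a single bond. At the saddle point the reacting atoms form a ring of four atoms. New in the product are two three-membered rings that have C1 and C2 in common, one closed by N8 and the other by C9. N8 is now bonded to three atoms, while C1 and C9 each bear four non-hydrogen neighbours and C2 bears three beside its hydrogen. Barriers from the minimum at the reactant end of the path, in electronic energy, in the gas phase, on geometries optimised at B3LYP-D3(BJ)/def2-SVP. 93.0 kcal/mol at M06-2X/def2-TZVP, 89.8 kcal/mol at ωB97M-V/def2-TZVP: this step's barrier moves by -3.2 kcal/mol between the two. The 91 steps of its class computed alike show -1.3 kcal/mol in the median for that change, eight of ten between -2.8 kcal/mol and +0.5 kcal/mol: this step lies under the lower end of that span. The class's median move, -1.3 kcal/mol, is smaller than the allowance, so it is the allowance that counts; for a next step computed alike expect the barrier at ωB97M-V/def2-TZVP within 1.8 kcal/mol of its barrier at M06-2X/def2-TZVP plus the class's median: eight of ten or more of the counted steps lay inside. Taken as it is, this step's barrier at M06-2X/def2-TZVP misses the one at ωB97M-V/def2-TZVP by 3.2 kcal/mol; with the median added it reads 91.7 kcal/mol and misses by 1.9 kcal/mol: outside the allowance. This step belongs to the 91 steps counted.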